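`C[S@@+:4]([CH2-:3])[C@H:1](C)[CH3:2]`

The sulfur atom S4 of the reactant carries a formal positive charge and three carbon substituents: a methyl group, the methylene carbon C3, which bears the formal negative charge, and the secondary carbon C1. C1 holds one hydrogen and two methyl groups. These two groups are alike as drawn, and the labels single out one of them as C2, with one of its hydrogens named H2. The reaction as drawn is `C[S@@+:4]([CH2-:3])[C@H:1](C)[CH3:2]>>C[S:4][CH3:3].C[CH:1]=[CH2:2]`. As drawn, from left to right, this step is an alpha',beta elimination of a free sulfonium ylide over five centres, the ylide carbon taking the beta hydrogen, giving an alkene and a sulfide. Counted along the bonds, C3, S4, C1, C2 and H2 make a chain of five atoms. Comparing the two sides, H2-C3 forms, H2-C2 breaks and C1-S4 breaks, while C2-C1 rises to a double bond in propene. S4 leaves with its methyl group and with C3, which has become a second methyl group of the sulfide. How these changes are spaced along the path and what they cost in energy are matters for the calculation.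

Energies are given in electronic energy at B3LYP-D3(BJ)/def2-SVP in the gas phase, unless something else is named, and a barrier is counted from the minimum at the reactant end of the path. By bond order is meant the Wiberg bond order in the IAO basis, by charge the IAO charge. Along the path the atoms to watch are H2, with its partners C2 and C3, and the pair C1 and S4. 26% into the stretch of the path in which the bonds change, the electronic energy at B3LYP-D3(BJ)/def2-SVP in the gas phase stands at 7.3 kcal/mol above the minimum at the reactant end of the path; H2-C3 is 2.11 Å long (bond order 0.09), H2-C2 is 1.12 Å long (0.87), C1-S4 is 2.19 Å long (0.55).

Where does the transition state lie? The transition state lies at 50% of the stretch of the path in which the bonds change. How high does it stand? The computed path has a barrier of 10.7 kcal/mol in electronic energy above the minimum at the reactant end of the path at B3LYP-D3(BJ)/def2-SVP in the gas phase. Right beside it stands a barrier of 20.6 kcal/mol in electronic energy above the minimum at the reactant end of the path at ωB97M-V/def2-TZVP//B3LYP-D3(BJ)/def2-SVP in the gas phase. How far have the bond changes come at this saddle point? Judged by how far the bond changes have come at the transition state, 33% on average (under 40% early, over 60% late), the transition state is early; the per cent of the stretch says where it lies on the way, which is another measure.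

H2-C2 and H2-C3 share the hydrogen H2. Do these two bonds change together or one after the other? Along the path H2-C2 and H2-C3 change together. How does C1-S4 stand against H2-C3 at the transition state? At the transition state, C1-S4 is further along than H2-C3. At which place in the stretch is each of the three bonds half changed? C1-S4 is half changed at 54% of the stretch of the path in which the bonds change, H2-C3 is half changed at 58% of that stretch, and H2-C2 is half changed at 58% of that stretch.

The same three bonds, H2-C3, H2-C2 and C1-S4, are then the ones to read once more. 97% into the stretch of the path in which the bonds change, the electronic energy at B3LYP-D3(BJ)/def2-SVP in the gas phase stands at 23.7 kcal/mol below the minimum at the reactant end of the path; H2-C3 is 1.10 Å long (bond order 0.92), H2-C2 is 2.10 Å long (0.04), C1-S4 is 2.73 Å long (0.07). At 97% of that stretch the path is not yet at its end: the energy there lies 12.0 kcal/mol above the minimum at the product end of the path. The calculation gives a reaction energy in electronic energy between the minima at the two ends of the path at B3LYP-D3(BJ)/def2-SVP in the gas phase that comes to -35.7 kcal/mol.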